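`CC[CH:2]=[N+:1]=[N-:5].C[C:7](C)=[N:3]C(F)(F)F`

The ring of five reacting atoms at the saddle point, C2, N1, N5, N3 and C7, belongs to the step `CC[CH:2]=[N+:1]=[N-:5].C[C:7](C)=[N:3]C(F)(F)F>>CC[C@@H:2]1[N:1]=[N:5][N:3](C(F)(F)F)[C:7]1(C)C`. The step drawn here, read from left to right, is a 1,3-dipolar cycloaddition of a diazo compound to an imine. In the drawn structures, C2 carries an ethyl group and one hydrogen and is bonded to N1, the middle nitrogen of the diazo unit, which ends in N5. On the other partner, C7 carries two methyl groups and is doubly bonded to N3, which bears the trifluoromethyl group. Two bonds form, C2-C7 and N5-N3. C2-N1 drops to a single bond, and C7-N3 drops to a single bond as well.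

The saddle point and the minima on both sides were optimised at B3LYP-D3(BJ)/def2-SVP, and each other level discussed here is a single point on those geometries. How high does the barrier stand on those structures? By how much does the number differ when the level is changed? And what becomes of the reaction energy from one level to the next?

The reference point needs stating. Unless something else is named, barriers are counted from the separated molecules and given in electronic energy, in the gas phase, at B3LYP-D3(BJ)/def2-SVP. The shifts are taken ahead of the barriers themselves, one level after another. For the level that shares its stem with the geometry's own, in electronic energy in the gas phase, the change from B3LYP-D3(BJ)/def2-SVP to B3LYP/6-31G(d)//B3LYP-D3(BJ)/def2-SVP raises the barrier, counted from the separated molecules, by 7.7 kcal/mol. A different name enters next, and in electronic energy in the gas phase, the change from B3LYP-D3(BJ)/def2-SVP to M06-2X/6-311+G(d,p)//B3LYP-D3(BJ)/def2-SVP moves the barrier, counted from the separated molecules, by 0.6 kcal/mol: the two values count as about the same. Two levels with a common stem close the series. For one of them, in electronic energy in the gas phase, the change from B3LYP-D3(BJ)/def2-SVP to ωB97M-V/def2-TZVP//B3LYP-D3(BJ)/def2-SVP raises the barrier, counted from the separated molecules, by 2.5 kcal/mol. For its neighbour, in electronic energy in the gas phase, the change from B3LYP-D3(BJ)/def2-SVP to ωB97X-D/6-311+G(d,p)//B3LYP-D3(BJ)/def2-SVP raises the barrier, counted from the separated molecules, by 2.2 kcal/mol.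

The barriers themselves can now be set out in the same order of levels, beginning with the level of the geometry. One set of structures, the saddle point and the minima on both sides as optimised at B3LYP-D3(BJ)/def2-SVP, gives a barrier in electronic energy above the separated molecules in the gas phase of 9.5 kcal/mol at B3LYP-D3(BJ)/def2-SVP, 17.2 kcal/mol at B3LYP/6-31G(d), 10.1 kcal/mol at M06-2X/6-311+G(d,p), 12.0 kcal/mol at ωB97M-V/def2-TZVP and 11.7 kcal/mol at ωB97X-D/6-311+G(d,p).

Now the energy of the whole step, from the two separate molecules to the ring `CC[C@@H]1N=NN(C(F)(F)F)C1(C)C`. The comparison of the two sides opens with a -23.6 kcal/mol reaction energy at B3LYP-D3(BJ)/def2-SVP in the gas phase, in electronic energy, between the separate, relaxed molecules of the two sides. Next comes a -15.8 kcal/mol reaction energy at B3LYP/6-31G(d)//B3LYP-D3(BJ)/def2-SVP in the gas phase, in electronic energy, between the separate, relaxed molecules of the two sides. Then the calculation places a -25.6 kcal/mol reaction energy at M06-2X/6-311+G(d,p)//B3LYP-D3(BJ)/def2-SVP in the gas phase, in electronic energy, between the separate, relaxed molecules of the two sides. The fourth entry is a -26.2 kcal/mol reaction energy at ωB97M-V/def2-TZVP//B3LYP-D3(BJ)/def2-SVP in the gas phase, in electronic energy, between the separate, relaxed molecules of the two sides. The sequence closes with a -26.2 kcal/mol reaction energy at ωB97X-D/6-311+G(d,p)//B3LYP-D3(BJ)/def2-SVP in the gas phase, in electronic energy, between the separate, relaxed molecules of the two sides.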